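How high is the barrier of the step below at each level of theory, and how far does the number differ from level to level?

In `FC(F)(F)[C:9]1=[C:5](c2ncco2)[C@@H:2]2CC[C@H:6]1[C:3]2=[O:1]>>[O+:1]#[C-:3].FC(F)(F)[C:9]1=[CH:6]CC[CH:2]=[C:5]1c1ncco1`, the carbonyl carbon C3 is bonded to C2 and C6, and a chain of two methylene groups also links these two ring carbons. C2 is bonded to C5, which bears the oxazole ring. C6 is bonded to C9, which bears the trifluoromethyl group, and C5 and C9 share the double bond of the reactant. Two bonds must break, C2-C3 and C6-C3, and C3 leaves with O1 as carbon monoxide, with C3-O1 rising to a triple bond. In the six-membered ring that remains, C2-C5 rises to a double bond and C9-C6 rises to a double bond, while C5-C9 drops to a single bond. As drawn, from left to right, this step is a cheletropic loss of carbon monoxide from a cyclic ketone to a diene.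

The saddle point and the minima on both sides were optimised at B3LYP-D3(BJ)/def2-SVP, and each other level is a single point on those geometries. What barrier does each level give for this one saddle point? What reaction energy does each give, and how far does each single point stand from the geometry's own level?

Energies are given in electronic energy at B3LYP-D3(BJ)/def2-SVP in the gas phase, unless something else is named, and a barrier is counted from the reactant at its lowest located minimum. For the optimised saddle point, the calculation arrives at a barrier of 35.0 kcal/mol in electronic energy above the reactant at its lowest located minimum at B3LYP-D3(BJ)/def2-SVP in the gas phase. The first single point on that structure yields a barrier of 35.6 kcal/mol in electronic energy above the reactant at its lowest located minimum at M06-2X/6-31G(d)//B3LYP-D3(BJ)/def2-SVP in the gas phase. With the next basis set comes a barrier of 34.8 kcal/mol in electronic energy above the reactant at its lowest located minimum at M06-2X/6-311+G(d,p)//B3LYP-D3(BJ)/def2-SVP in the gas phase. The last single point brings a barrier of 39.8 kcal/mol in electronic energy above the reactant at its lowest located minimum at PBE0-D3(BJ)/def2-TZVP//B3LYP-D3(BJ)/def2-SVP in the gas phase.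

Now the reaction energies, in the same order. The optimised structures yield a 12.5 kcal/mol reaction energy in electronic energy between the separate, relaxed molecules of the two sides at B3LYP-D3(BJ)/def2-SVP in the gas phase. The first single points bring a 9.8 kcal/mol reaction energy in electronic energy between the separate, relaxed molecules of the two sides at M06-2X/6-31G(d)//B3LYP-D3(BJ)/def2-SVP in the gas phase. Next comes a 6.6 kcal/mol reaction energy in electronic energy between the separate, relaxed molecules of the two sides at M06-2X/6-311+G(d,p)//B3LYP-D3(BJ)/def2-SVP in the gas phase. The last set of single points gives an 18.8 kcal/mol reaction energy in electronic energy between the separate, relaxed molecules of the two sides at PBE0-D3(BJ)/def2-TZVP//B3LYP-D3(BJ)/def2-SVP in the gas phase.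

That leaves the shifts of the barrier, level by level. Taking the first single point, going from B3LYP-D3(BJ)/def2-SVP to M06-2X/6-31G(d)//B3LYP-D3(BJ)/def2-SVP, in electronic energy in the gas phase, moves the barrier, counted from the reactant at its lowest located minimum, by 0.6 kcal/mol, which counts as about the same. For the next basis set, going from B3LYP-D3(BJ)/def2-SVP to M06-2X/6-311+G(d,p)//B3LYP-D3(BJ)/def2-SVP, in electronic energy in the gas phase, moves the barrier, counted from the reactant at its lowest located minimum, by 0.2 kcal/mol, which counts as about the same. Finally, going from B3LYP-D3(BJ)/def2-SVP to PBE0-D3(BJ)/def2-TZVP//B3LYP-D3(BJ)/def2-SVP, in electronic energy in the gas phase, raises the barrier, counted from the reactant at its lowest located minimum, by 4.8 kcal/mol.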